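Let us put the step on the board and read it slowly: `C[C:6](C)=[N+:3]=[N-:2].c1coc([C:1]#[N:7])n1>>C[C:6]1(C)[N:3]=[N:2][N:7]=[C:1]1c1ncco1`. Two methyl groups sit on C6, the carbon at one end of the diazo unit, while N2 at the other end carries no substituent. C1 is the carbon of the cyano group, and it is joined to a ring of five atoms, at the ring carbon that stands between the ring oxygen and the ring nitrogen. The step drawn here, read from left to right, is a 1,3-dipolar cycloaddition of a diazo compound to a cyano group. Partner A is `C[C:6](C)=[N+:3]=[N-:2]`, which bears N2, N3 and C6, and partner B is `[N:7]#[C:1]c1ncco1`, which bears C1 and N7.

What has to change? C6-C1 and N2-N7 form, and these two new bonds close a ring through C6, N3, N2, N7 and C1. One is a carbon-carbon bond and the other a nitrogen-nitrogen bond. C6-N3 drops to a single bond, and C1-N7 drops to a double bond. So we have our questions. Do the new bonds arrive in one stage of the path or in two? How long are they at the saddle point, and which has come further? Which partner gives up electrons? How high is the climb, and where does the step end?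

Take the path itself: along the path the bonds change in one stage. The saddle point shows lengths of 2.09 Å for C6-C1 and 2.35 Å for N2-N7 at the transition state. The product end of the path has C6-C1 measuring 1.51 Å at the product end of the path and N2-N7 measuring 1.45 Å.

How far has each bond come? We need a common measure, and here by bond order is meant the Wiberg bond order in the IAO basis, by charge the IAO charge, at B3LYP-D3(BJ)/def2-SVP. At the saddle point we read C6-C1 with a bond order of 0.37 at the transition state and N2-N7 with a bond order of 0.24. Among the bonds already drawn we find C6-N3 with a bond order of 1.19, C1-N7 with a bond order of 2.45 and N3-N2 with a bond order of 2.38. Now the progress: C6-C1 stands at 38% of its change in bond order, and N2-N7 stands at 23% of its change in bond order. In the calculation, at the transition state, N2-N7 is less advanced than C6-C1. Placing the whole structure on the path, on average the two forming bonds stand at 31% of their change in bond order at the transition state, and the transition state is early.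

Now the electrons. Which way do they move? Partner A has given up 0.26 e of charge at the transition state, and partner B has taken up 0.26 e of charge at the transition state. Turning to the frontier orbitals of the two molecules, the gap from the HOMO of partner B to the LUMO of partner A at B3LYP-D3(BJ)/def2-SVP, 6.7 eV, is larger than the gap from the HOMO of partner A to the LUMO of partner B at B3LYP-D3(BJ)/def2-SVP, 3.4 eV.

That leaves the energy. Energies are given in electronic energy at ωB97M-V/def2-TZVP//B3LYP-D3(BJ)/def2-SVP in the gas phase and a barrier is counted from the complex of the two partners, unless something else is named. For the climb, the calculation gives a barrier of 15.4 kcal/mol above the complex of the two partners, in electronic energy at ωB97M-V/def2-TZVP//B3LYP-D3(BJ)/def2-SVP in the gas phase. The step ends with a reaction energy of -21.1 kcal/mol between the minima at the two ends of the path, in electronic energy at ωB97M-V/def2-TZVP//B3LYP-D3(BJ)/def2-SVP in the gas phase.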